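The groups at the reacting atoms can be read directly from the reaction as drawn: `C=C/[CH:7]=[N+:2](/C)[O-:8].COC[C:4]#[CH:5]>>C=C[C@H:7]1[N:2](C)[O:8][C:4](COC)=[CH:5]1`. The step drawn here, read from left to right, is a 1,3-dipolar cycloaddition of a nitrone to an alkyne. In the nitrone, C7 carries one hydrogen and a vinyl group, and its double bond runs to N2. N2 carries a methyl group and a formal positive charge, and it is joined by a single bond to O8, which bears the formal negative charge and no other substituent. The vinyl group is therefore attached directly to the carbon end of the three-atom unit C7, N2, O8, the methyl group stands on its middle atom, and the oxygen end is bare. The alkyne is a terminal one: C5 carries one hydrogen, and C4 carries a methoxymethyl group. The methylene carbon of that group joins C4 to the ether oxygen, which in turn carries a methyl group. Two bonds form in this step: C7-C5 joins the carbon end of the nitrone to the hydrogen-bearing alkyne carbon, and O8-C4 joins the oxygen end to the alkyne carbon that bears the methoxymethyl group. C7-N2 drops to a single bond, and the triple bond C5-C4 becomes a double bond. The new bonds close a five-membered ring of C7, N2, O8, C4 and C5, and both formal charges are gone. C7 is now a stereocentre bearing hydrogen, the vinyl group, N2 and C5, while C4 bears O8, the methoxymethyl group and its double bond to C5. Electronic energies in the gas phase, barriers from the separated molecules; both levels on geometries from B3LYP-D3(BJ)/def2-SVP. This step's barrier reads 14.4 kcal/mol at M06-2X/def2-TZVP and 12.7 kcal/mol at ωB97M-V/def2-TZVP, a move by -1.7 kcal/mol. That move has a median of -1.2 kcal/mol in its class (194 steps computed alike) and runs from -1.9 kcal/mol to -0.8 kcal/mol in eight of ten: this step lies inside that span. For a next step of this class computed alike: add the class's median to the barrier at M06-2X/def2-TZVP and allow for 0.7 kcal/mol: in eight of ten or more of these steps the sum lay that near the barrier at ωB97M-V/def2-TZVP. This step's own sum, 13.2 kcal/mol, misses its barrier at ωB97M-V/def2-TZVP by 0.5 kcal/mol: within the allowance; taken as it is, the barrier at M06-2X/def2-TZVP misses that at ωB97M-V/def2-TZVP by 1.7 kcal/mol; this step is itself among the 194 steps counted.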